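The question: when `C[N-:5][N+:8]#[C:3]C(F)(F)F` meets `[CH:7]#[C:2]Cc1ccc(Cl)cc1`, which two bonds can form, how do the two resulting paths compare at their transition states, and can one of them be named?

The ring in which the bonds change has five atoms: N5, N8 and C3 from `C[N-:5][N+:8]#[C:3]C(F)(F)F`, and C2 and C7 from `Clc1ccc(C[C:2]#[CH:7])cc1`. In the first molecule, N5 carries the methyl group and a negative formal charge, C3 carries the trifluoromethyl group, and N8, with its positive formal charge, stands between them. In the second molecule, C2 and C7 are the two carbons of the triple bond. C2 carries a methylene group bearing the chlorophenyl ring, and C7 carries a hydrogen. N5 and C3 are the two ends of the chain, and each must bond to one carbon of the triple bond. There are two ways to pair these atoms, and they give the fork.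

In the substituted carbon at nitrogen path, drawn as `C[N-:5][N+:8]#[C:3]C(F)(F)F.Clc1ccc(C[C:2]#[CH:7])cc1>>C[n:5]1[n:8][c:3](C(F)(F)F)[cH:7][c:2]1Cc1ccc(Cl)cc1`, C3-C7 forms and N5-C2 forms. The ring closes to `C[n:5]1[n:8][c:3](C(F)(F)F)[cH:7][c:2]1Cc1ccc(Cl)cc1`, where the carbon with the methylene group is bonded to N5 and the carbon with the hydrogen lies between it and C3.

In the substituted carbon at carbon path, drawn as `C[N-:5][N+:8]#[C:3]C(F)(F)F.Clc1ccc(C[C:2]#[CH:7])cc1>>C[n:5]1[n:8][c:3](C(F)(F)F)[c:2](Cc2ccc(Cl)cc2)[cH:7]1`, the pairing is crossed: C3-C2 forms and N5-C7 forms. This ring is `C[n:5]1[cH:7][c:2](Cc2ccc(Cl)cc2)[c:3](C(F)(F)F)[n:8]1`, where the carbon with the methylene group is bonded to C3 and the carbon with the hydrogen is bonded to N5. The same atoms make up both rings, and the two paths differ only in which carbon of the triple bond meets which end of the chain.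

Three things are open. How far have the new bonds come at each transition state? How high is each barrier? Can the two paths be told apart?

Progress is read from the bond orders, and the bond orders are of Wiberg's kind, in the IAO basis, at B3LYP-D3(BJ)/def2-SVP. Take the path that joins C3 to C7. C3-C7 has made 17% of its change in bond order at the transition state of the substituted carbon at nitrogen path, and N5-C2 has made 11% of its change in bond order. For the pair, the two forming bonds have made 14% of their change in bond order on average.

Now take the crossed pairing. C3-C2 has made 17% of its change in bond order at the transition state of the substituted carbon at carbon path, and N5-C7 has made 16% of its change in bond order. For this pair, the two forming bonds have made 16% of their change in bond order on average.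

The next matter is the height of the two saddle points, and here unless the sentence names something else, read every energy as electronic energy at ωB97M-V/def2-TZVP on geometries from B3LYP-D3(BJ)/def2-SVP in the gas phase and every barrier as measured from the separated molecules. Set side by side, the barrier in electronic energy above the separated molecules at ωB97M-V/def2-TZVP//B3LYP-D3(BJ)/def2-SVP in the gas phase on the substituted carbon at nitrogen path, 6.8 kcal/mol, and that on the substituted carbon at carbon path, 7.2 kcal/mol, are about the same. As a single gap, the barrier in electronic energy above the separated molecules at ωB97M-V/def2-TZVP//B3LYP-D3(BJ)/def2-SVP in the gas phase of the substituted carbon at carbon path and that of the substituted carbon at nitrogen path lie 0.4 kcal/mol apart, which counts as about the same. On the fork itself, the substituted carbon at nitrogen path and the substituted carbon at carbon path lie too close to name a winner.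

What, then, sets the two transition states apart? Start with the overall progress of the new bonds. The mean share of their change in bond order that the two forming bonds have made at the transition state of the substituted carbon at nitrogen path, 14%, and that at the transition state of the substituted carbon at carbon path, 16%, are about the same. Where do the transition states stand along their paths? The transition state is early in both paths. How evenly do the two new bonds share the change within each structure? The synchronicity at the transition state of the substituted carbon at nitrogen path, 0.78, is smaller than that at the transition state of the substituted carbon at carbon path, 0.99, and at the transition state of the substituted carbon at carbon path, C3-C2 and N5-C7 are about equally far along.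

Then come the two rings at the end of the paths, which differ in the place of the methylene group. The reaction energy in electronic energy between the separate, relaxed molecules of the two sides at ωB97M-V/def2-TZVP//B3LYP-D3(BJ)/def2-SVP in the gas phase on the substituted carbon at carbon path, -117.8 kcal/mol, is higher than that on the substituted carbon at nitrogen path, -119.9 kcal/mol.

One further pair of barriers belongs here, and the barrier in electronic energy above the separated molecules at B3LYP-D3(BJ)/def2-SVP in the gas phase on the substituted carbon at nitrogen path, 1.8 kcal/mol, and that on the substituted carbon at carbon path, 2.2 kcal/mol, are about the same.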